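Which bonds change in this step, and how far does its barrier depend on the calculation behind it?

Let us read the groups off the drawing: `COC/[N:2]=[CH:3]/[N:6](C)[C:9](C)=O>>COC[N:2](/[CH:3]=[N:6]/C)[C:9](C)=O`. The step drawn here, read from left to right, is a 1,3-shift of an acyl group between the two nitrogens of an amidine.

In the reactant, N2 carries a methoxymethyl group, joined through its methylene carbon, and a double bond to C3. C3 bears one hydrogen and a single bond to N6. N6 bears a methyl group and an acetyl group, and it has no hydrogen. The acetyl group is attached through its carbonyl carbon, C9, which also carries a methyl group and the carbonyl oxygen. No atom in either structure bears a formal charge, and neither structure holds a ring.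

Four bonds change between the two structures. The bond C9-N2 forms and C9-N6 breaks, so C9 passes from one nitrogen to the other and keeps its methyl group and its oxygen. The bond N6-C3 rises to a double bond, and C3-N2 drops to a single bond. The methoxymethyl group, the methyl group on N6 and the hydrogen on C3 take no part in these changes. The product has the new C9-N2 bond: N2 now bears the methoxymethyl group, the acetyl group and a single bond to C3, while N6 bears its methyl group and a double bond to C3.

Counted from the reactant at its lowest located minimum: electronic energies, gas phase, geometries from B3LYP-D3(BJ)/def2-SVP throughout. Between B3LYP-D3(BJ)/def2-SVP and ωB97M-V/def2-TZVP this step's barrier moves by +1.5 kcal/mol: from 38.9 kcal/mol to 40.4 kcal/mol. Among the 59 steps of its class computed alike the median move is +1.4 kcal/mol; between +0.7 kcal/mol and +2.0 kcal/mol lie eight of ten: this step lies inside that span. A next step of this class computed alike: its barrier at B3LYP-D3(BJ)/def2-SVP plus the class's median, give or take 0.7 kcal/mol, is what to expect at ωB97M-V/def2-TZVP: it held in eight of ten or more of these steps. For this step too the sum came within the allowance: 40.3 kcal/mol, 0.1 kcal/mol from its barrier at ωB97M-V/def2-TZVP; without the median added the miss is 1.5 kcal/mol; this step is one of the 59 steps counted.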